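`C[C:7](=[O:4])[C:9](C(F)F)=[C:1]=[O:5].CS(=O)(=O)/[N:10]=[CH:2]/C>>CS(=O)(=O)[N:10]1[C:1](=[O:5])[C:9](C(F)F)=[C:7](C)[O:4][C@@H:2]1C`

`CC(=O)[C:9]([C:7](C)=[O:4])=[C:1]=[O:5].CS(=O)(=O)/[N:10]=[CH:2]/C>>CC(=O)[C:9]1=[C:7](C)[O:4][C@H:2](C)[N:10](S(C)(=O)=O)[C:1]1=[O:5]`

One class holds both reactions shown: taken from left to right as drawn, either one is a [4+2] cycloaddition of an alpha-oxoketene with an imine to a 2,3-dihydro-1,3-oxazin-4-one.

One group differs between the two, and it stands on C9: a difluoromethyl group in the difluoromethyl member, an acetyl group in the acetyl member. Each left-hand side has two molecules. One is the ketene: C9 is double-bonded to C1, and C1 carries O5. C9 also bears a carbonyl carbon, C7, with its oxygen O4 and a methyl group. So in the acetyl member C9 carries two acetyl groups on the left: C7 belongs to one, and the other is the changed group. The second molecule is the imine, with N10 double-bonded to C2, a methylsulfonyl group on N10 and a methyl group on C2.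

Each right-hand side is one molecule with a six-membered ring. The ring runs O4, C2, N10, C1, C9, C7 and back to O4. The new bonds are O4-C2 and C1-N10. No link between two atoms is gone outright. O4-C7, C2-N10 and C9-C1 each drop to a single bond, and C7-C9 rises to a double bond.

The changed group stands on C9 on both sides, on an atom whose bonds change. On the right it is a substituent on the ring, next to C1 and C7.

Neither the kind of energy nor the medium changes: each number is an electronic reaction energy in the gas phase; lower means more negative or less positive, and a lower member is named only where the two differ by more than 1.0 kcal/mol; right-hand side less left-hand side, taken between the separate, relaxed molecules of the two sides: that is either member's reaction energy; at neither level is a structure relaxed again: reactants and products stand as optimised at B3LYP-D3(BJ)/def2-SVP.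

Taken at B3LYP/def2-SVP, the reaction energy is -31.7 kcal/mol in the difluoromethyl member's case and -28.3 kcal/mol in the acetyl member's; the difluoromethyl member's reaction energy is the lower of the two, by 3.4 kcal/mol.

For the reaction energy at B3LYP-D3(BJ)/def2-SVP the calculation returns -41.9 kcal/mol for the difluoromethyl member and -38.7 kcal/mol for the acetyl member: the difluoromethyl member is lower in reaction energy by 3.2 kcal/mol.

The difference, the acetyl member's reaction energy less the difluoromethyl member's, is what a formal exchange would cost or give: the acetyl member's reaction forwards together with the difluoromethyl member's backwards.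

On going from B3LYP/def2-SVP to B3LYP-D3(BJ)/def2-SVP the reaction energy of the difluoromethyl member shifts by -10.2 kcal/mol, the one of the acetyl member by -10.4 kcal/mol; with its sign, the difference is +3.4 kcal/mol before and +3.2 kcal/mol after the change, 0.2 kcal/mol apart.

For this class the count runs over 40 pairs, which draw on 35 reactions: the median sizes are 10.1 kcal/mol for the shift of a reaction energy and 0.6 kcal/mol for the change of a difference; in eight pairs out of ten the change stays at 1.1 kcal/mol or less; for the 30 pairs that can be ranked at B3LYP/def2-SVP, the ranking at B3LYP-D3(BJ)/def2-SVP is the same in 27, reversed in none and too close to call in 3; this pair was itself counted.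

For one more pair from the class, the difference at B3LYP-D3(BJ)/def2-SVP can be put equal to the one at B3LYP/def2-SVP, a rule that is off by 1.1 kcal/mol or less eight times out of ten; the ranking is kept in 27 of 30 ranked pairs; the 0.6 kcal/mol of a difference compares with 10.1 kcal/mol for a reaction energy on its own: at least double; what is measured is the change of level, not the error of either level.

For this pair the rule is off by 0.2 kcal/mol, a miss within the 1.1 kcal/mol that covers eight pairs in ten; at B3LYP/def2-SVP as at B3LYP-D3(BJ)/def2-SVP, the lower reaction energy belongs to the difluoromethyl member.

How often such an estimate holds was counted on some computed cases of the class; for further cases it may hold less often.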